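The bonds that have to be made and broken can be read from the step as drawn, `C[C:1](C)=[CH2:10].Fc1c(F)c(F)c([C:7](=[O:9])[O:3][OH:6])c(F)c1F>>C[C:1]1(C)[CH2:10][O:6]1.Fc1c(F)c(F)c([C:7]([OH:9])=[O:3])c(F)c1F`. As drawn, from left to right, this step is an epoxidation of an alkene by a peracid (the Prilezhaev reaction). C10-O6 and C1-O6 are the new bonds, so O6 ends up joined to both alkene carbons in a ring. O6-O3 breaks, O6-H6 breaks, and H6-O9 forms, which hands the hydrogen from O6 to the carbonyl oxygen O9 of the peracid. Within the alkene, C10-C1 drops to a single bond. On the acid side, C7-O9 drops to a single bond and O3-C7 rises to a double bond, which leaves the carboxylic acid drawn on the right. C1 carries two methyl groups and C10 is the methylene end, while C7 stands on a ring with five fluorine atoms.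

The saddle point and the minima on both sides of it were optimised at B3LYP-D3(BJ)/def2-SVP, and the other levels in this account are single points on those geometries. How high does the saddle point stand at each level? What does each level assign to the step as a whole? And how far apart are the barriers from one level to the next? Here the level is B3LYP-D3(BJ)/def2-SVP in the gas phase, energies are told in electronic energy and a barrier is measured from the separated molecules, save where something else is named.

For the saddle point itself, the calculation finds a barrier of 7.3 kcal/mol in electronic energy above the separated molecules at B3LYP-D3(BJ)/def2-SVP in the gas phase. One single point changes the basis set and returns a barrier of 7.9 kcal/mol in electronic energy above the separated molecules at B3LYP-D3(BJ)/def2-TZVP//B3LYP-D3(BJ)/def2-SVP in the gas phase. The other keeps that basis set, changes the functional and returns a barrier of 11.7 kcal/mol in electronic energy above the separated molecules at PBE0-D3(BJ)/def2-TZVP//B3LYP-D3(BJ)/def2-SVP in the gas phase.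

The whole step, from the epoxide's precursors to the two products, has its own numbers. The geometry's level assigns it a reaction energy of -50.7 kcal/mol in electronic energy between the separate, relaxed molecules of the two sides at B3LYP-D3(BJ)/def2-SVP in the gas phase. The single point with the changed basis set assigns a reaction energy of -47.9 kcal/mol in electronic energy between the separate, relaxed molecules of the two sides at B3LYP-D3(BJ)/def2-TZVP//B3LYP-D3(BJ)/def2-SVP in the gas phase. The single point with the changed functional assigns a reaction energy of -53.1 kcal/mol in electronic energy between the separate, relaxed molecules of the two sides at PBE0-D3(BJ)/def2-TZVP//B3LYP-D3(BJ)/def2-SVP in the gas phase.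

What separates each single point from the level of the geometry? For the change of basis set, going from B3LYP-D3(BJ)/def2-SVP to B3LYP-D3(BJ)/def2-TZVP//B3LYP-D3(BJ)/def2-SVP, in electronic energy in the gas phase, moves the barrier, counted from the separated molecules, by 0.6 kcal/mol: the two values count as about the same. For the change of functional on top of it, going from B3LYP-D3(BJ)/def2-SVP to PBE0-D3(BJ)/def2-TZVP//B3LYP-D3(BJ)/def2-SVP, in electronic energy in the gas phase, raises the barrier, counted from the separated molecules, by 4.4 kcal/mol.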